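Which groups sit on the reacting atoms? The drawing answers that: `C[Si](C)(C)[CH:2]=[N+:6]=[N-:1].CC(=O)[C:3]#[CH:8]>>CC(=O)[C:3]1=[CH:8][C@H:2]([Si](C)(C)C)[N:6]=[N:1]1`. C2 carries the trimethylsilyl group and a hydrogen, C3 carries the acetyl group and C8 a hydrogen, while N1 is the terminal nitrogen and N6 the central one. Two bonds form, C2-C8 and N1-C3, and they close a ring of five atoms. C2-N6 drops to a single bond, and C8-C3 becomes a double bond in the ring.

As drawn, from left to right, this step is a 1,3-dipolar cycloaddition of a diazo compound to an alkyne.

What would one predict from the structures alone? The forecaster reasoned that the acetyl group would pull electron density out of the triple bond and that this would make it a good partner for the diazo carbon. It reasoned that the trimethylsilyl group would help slightly. The forecaster inferred a barrier below that of an unactivated alkyne. The forecaster reasoned that the step would release energy by trading pi bonds for sigma bonds and by setting the linear diazo unit into a ring.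

Before any height can mean something, its terms have to be fixed: what follows is electronic energy at ωB97M-V/def2-TZVP on geometries from B3LYP-D3(BJ)/def2-SVP in the gas phase wherever nothing else is named, with each barrier counted from the separated molecules. On those terms the calculation finds an 11.0 kcal/mol barrier in electronic energy above the separated molecules at ωB97M-V/def2-TZVP//B3LYP-D3(BJ)/def2-SVP in the gas phase. The blind forecast of 13.0 kcal/mol for the barrier in electronic energy above the separated molecules at ωB97M-V/def2-TZVP//B3LYP-D3(BJ)/def2-SVP in the gas phase was 2.0 kcal/mol too high, which counts as a hit.

Is that bare figure the whole answer? With vibrations at their zero point, the saddle point stands at a 12.1 kcal/mol barrier in electronic energy with zero-point energy above the separated molecules at ωB97M-V/def2-TZVP//B3LYP-D3(BJ)/def2-SVP in the gas phase. The next kind of energy brings an 11.7 kcal/mol barrier in enthalpy above the separated molecules at ωB97M-V/def2-TZVP//B3LYP-D3(BJ)/def2-SVP in the gas phase. And once temperature enters in full? The optimised structures yield a 24.7 kcal/mol barrier in free energy (harmonic, 1 atm) above the separated molecules at ωB97M-V/def2-TZVP//B3LYP-D3(BJ)/def2-SVP in the gas phase. Does the handling of the soft vibrations matter? Here the climb comes out as a 25.7 kcal/mol barrier in free energy (low modes after Grimme, 1 atm) above the separated molecules at ωB97M-V/def2-TZVP//B3LYP-D3(BJ)/def2-SVP in the gas phase. The standard state of a dissolved species is unit molar concentration, that of a gas unit pressure. Changing the standard state leaves a 23.8 kcal/mol barrier in free energy (low modes after Grimme, 1 M) above the separated molecules at ωB97M-V/def2-TZVP//B3LYP-D3(BJ)/def2-SVP in the gas phase.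

From where should the count begin? The two partners also form a complex at the reactant end of the path, and that minimum gives a 16.2 kcal/mol barrier in electronic energy above the complex of the two partners at ωB97M-V/def2-TZVP//B3LYP-D3(BJ)/def2-SVP in the gas phase. The same minimum also serves for a 17.4 kcal/mol barrier in free energy (low modes after Grimme, 1 atm) above the complex of the two partners at ωB97M-V/def2-TZVP//B3LYP-D3(BJ)/def2-SVP in the gas phase. How far apart do the two zeros lie? Counted from the complex of the two partners the barrier in electronic energy at B3LYP-D3(BJ)/def2-SVP in the gas phase is 8.2 kcal/mol higher than counted from the separated molecules. One caution: in a basis of this size each partner borrows the other's basis functions once the two are close, which lowers the complex and the transition state by a few kcal/mol against the separated molecules (basis-set superposition).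

Where does the step lead? The path ends with a reaction energy in electronic energy between the minima at the two ends of the path at ωB97M-V/def2-TZVP//B3LYP-D3(BJ)/def2-SVP in the gas phase that comes to -57.4 kcal/mol. The same two ends show a reaction energy in electronic energy between the minima at the two ends of the path at B3LYP-D3(BJ)/def2-SVP in the gas phase that comes to -53.5 kcal/mol. The two sides have a reaction energy in electronic energy between the separate, relaxed molecules of the two sides at ωB97M-V/def2-TZVP//B3LYP-D3(BJ)/def2-SVP in the gas phase that comes to -62.6 kcal/mol. The blind forecast of -49.0 kcal/mol for the reaction energy in electronic energy between the separate, relaxed molecules of the two sides at ωB97M-V/def2-TZVP//B3LYP-D3(BJ)/def2-SVP in the gas phase was 13.6 kcal/mol too high.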